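The forecaster thought at once of a four-centre fragmentation. In `C=[CH:6][CH2:9][C:2](=O)[NH2:1]` the amide nitrogen N1 sits on the carbonyl carbon C2, the methylene carbon C9 links C2 to the vinyl carbon C6, and the products are `O=[C:2]=[CH2:9]` and `C=[CH:6][NH2:1]`. Read off the drawings, N1-C6 forms, C9-C6 breaks and C2-N1 breaks, while C9-C2 rises to a double bond. The four reacting atoms close a ring of four atoms at the transition state.

What would such a ring cost? The forecaster reasoned that a shift through four centres should be orbitally disfavoured. It thought that the lone pair on nitrogen, shared with the carbonyl group, would be a poor nucleophile toward the vinyl carbon. To the forecaster the vinyl group offered no activation at that carbon. It reasoned that an in-plane use of the lone pair might soften the penalty, but that it would not remove it. The barrier was therefore expected to lie above those of ordinary pericyclic reactions.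

Where on the path would the saddle point stand? The forecaster argued that giving up the amide and a strong carbon-carbon single bond for a cumulated double bond and what it mistook for a weak carbon-nitrogen single bond (in an enamine that bond is conjugated and strong) should cost energy. A step of that kind, the forecaster concluded, should have a late transition state. It expected the bond from nitrogen to the carbonyl carbon to be strongly stretched there, and it expected the new bond from nitrogen to the vinyl carbon to be of like length.

Now the optimised geometry, beginning with the new bond. The saddle point has N1-C6 at 1.63 Å at the transition state, on the way to N1-C6 at 1.38 Å at the product end of the path. On this distance, the blind forecast of 2.05 Å for N1-C6 at the transition state is 0.42 Å longer than the calculated value.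

The next question is how far nitrogen has left the carbonyl carbon. The path starts with C2-N1 at 1.36 Å at the reactant end of the path, and the saddle point shows C2-N1 at 1.56 Å at the transition state. The forecast of 1.95 Å for C2-N1 is 0.39 Å longer than the calculated value.

The third bond of the ring is the carbon-carbon bond. The optimised structures have C9-C6 at 1.50 Å at the reactant end of the path and C9-C6 at 1.86 Å at the transition state. The motion across the saddle point belongs to a single imaginary frequency of 676i cm-1; within it, C9-C6 makes up 57% of the stretching of the three forming and breaking bonds in the imaginary mode, and C2-N1 makes up 7% of the stretching of the three forming and breaking bonds in the imaginary mode.

How far has each bond come in electronic terms? A word on the measures: by bond order is meant the Wiberg bond order in the IAO basis, by charge the IAO charge, at B3LYP-D3(BJ)/def2-SVP. By this count N1-C6 has made 62% of its change in bond order at the transition state, and C9-C6 has made 41% of its change in bond order. For the amide bond, C2-N1 has made 37% of its change in bond order. The bond that becomes the double bond of the ketene carries a bond order of 1.15 for C9-C2. For the ring as a whole, on average the three forming and breaking bonds stand at 47% of their change in bond order. That brings up the place of the saddle point on the path: the blind forecast that the transition state would be late does not hold: the transition state is central.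

What do the charges show on the two atoms that join? Nitrogen goes from -0.49 e on N1 at the reactant end of the path to -0.33 e on N1 at the transition state. The vinyl carbon goes from -0.12 e on C6 at the reactant end of the path to 0.01 e on C6 at the transition state.

The energies remain, and they need a convention: the level is M06-2X/def2-TZVP//B3LYP-D3(BJ)/def2-SVP in the gas phase and the energies are given in electronic energy, unless something else is named; a barrier is counted from the minimum at the reactant end of the path. Between the ends of the path the calculation finds a reaction energy in electronic energy between the minima at the two ends of the path at M06-2X/def2-TZVP//B3LYP-D3(BJ)/def2-SVP in the gas phase that comes to 35.6 kcal/mol. How high is the climb to the four-membered ring? The saddle point stands for a 93.8 kcal/mol barrier in electronic energy above the minimum at the reactant end of the path at M06-2X/def2-TZVP//B3LYP-D3(BJ)/def2-SVP in the gas phase. Against this height, the blind forecast of 68.0 kcal/mol for the barrier in electronic energy above the minimum at the reactant end of the path at M06-2X/def2-TZVP//B3LYP-D3(BJ)/def2-SVP in the gas phase lies 25.8 kcal/mol under the calculated value.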